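Four bonds are at stake in the reaction `[BH3-:1][NH3+:2].CC(C)[C:8](C)=[O:5]>>[BH2:1][NH2:2].CC(C)[C@@H:8](C)[OH:5]`. H1-C8 forms and H2-O5 forms, while B1-H1 breaks and H2-N2 breaks. The drawn structures add one further change: C8-O5 drops to a single bond as the ketone becomes an alcohol.

The reactants make the bookkeeping easy to follow. In `[BH3-:1][NH3+:2]` boron carries a formal negative charge and nitrogen a formal positive charge, and each of the two atoms holds three hydrogens. One hydrogen on boron, H1, and one hydrogen on nitrogen, H2, are the ones that leave. The ketone `CC(C)[C:8](C)=[O:5]` has its carbonyl carbon C8 between a methyl group and an isopropyl group, with O5 as the carbonyl oxygen. H1 ends on C8 and H2 ends on O5, which gives the alcohol `CC(C)[C@@H:8](C)[OH:5]` and leaves `[BH2:1][NH2:2]`, in which boron and nitrogen each keep two hydrogens and are drawn without formal charges. C8 then bears four different substituents and is a stereocentre in the product.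

The structures settle which atoms move, and they leave several matters open. Does the transfer of the two hydrogens pass through an intermediate? Where on the path does the transition state lie? How is the release of H2 from nitrogen related to its arrival at oxygen? How high is the barrier?

Two conventions are needed to follow the path. For the bonds, by bond order is meant the Wiberg bond order in the IAO basis, by charge the IAO charge. For the energies, what follows is electronic energy at B3LYP-D3(BJ)/def2-SVP in the gas phase wherever nothing else is named, with each barrier counted from the complex of the two partners.

On the question of an intermediate, the path runs in one stage. The path can therefore be followed from the reactant end to the product end as one continuous run, with attention on the two hydrogens and on the four atoms between which they travel.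

The point to inspect on the reactant side is one where both hydrogens are still attached to their original atoms, and the quantities of interest are the distances of H1 to C8 and of H2 to O5. In the calculation, at 24% of the stretch of the path in which the bonds change the electronic energy at B3LYP-D3(BJ)/def2-SVP in the gas phase is 10.6 kcal/mol above the complex of the two partners, with H2-O5 at 1.50 Å (bond order 0.17), H1-C8 at 1.69 Å (0.17), H2-N2 at 1.07 Å (0.72), B1-H1 at 1.25 Å (0.77).

The next matter is the position of the saddle point. On this path the transition state comes at 38% of the stretch of the path in which the bonds change, and judged by how far the bond changes have come, the transition state is early. For each hydrogen one may then ask how the old bond compares with the new one there. For the hydrogen that starts on nitrogen, H2-O5 and H2-N2 are about equally far along at the transition state. For the hydrogen that starts on boron, B1-H1 and H1-C8 are about equally far along at the transition state.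

The energy at the saddle point is the barrier. The path's own level yields a barrier in electronic energy above the complex of the two partners at B3LYP-D3(BJ)/def2-SVP in the gas phase that comes to 13.5 kcal/mol. A single-point energy on the same geometries yields a barrier in electronic energy above the complex of the two partners at ωB97M-V/def2-TZVP//B3LYP-D3(BJ)/def2-SVP in the gas phase that comes to 16.7 kcal/mol.

The relation between the two bonds of H2 over the whole run has its own answer: along the path H2-O5 and H2-N2 change together.

What remains is the product end, where the alcohol and the boron-nitrogen fragment lie side by side and the distances of H1 to boron and of H2 to nitrogen are the ones to read. Here the computed path shows that at 99% of the stretch of the path in which the bonds change the electronic energy at B3LYP-D3(BJ)/def2-SVP in the gas phase is 6.3 kcal/mol below the complex of the two partners, with H2-O5 at 0.97 Å (bond order 0.81), H1-C8 at 1.11 Å (0.86), H2-N2 at 1.98 Å (0.07), B1-H1 at 1.91 Å (0.07).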